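What happens, bond by bond, in the step `C[C:6](=[CH2:8])[O:3][CH2:2]/[CH:5]=[CH:7]/c1ccccc1Cl>>C[C:6]([CH2:8][C@@H:7](c1ccccc1Cl)[CH:5]=[CH2:2])=[O:3]`, and how high is its barrier?

C7 is the alkene carbon that carries the aromatic ring, and that ring has a chlorine atom on the position next to its point of attachment. C7 is double-bonded to C5, and C5 is joined to the methylene carbon C2. C2 is bound to the ether oxygen O3, and O3 is bound to C6. C6 carries a methyl group and is double-bonded to the methylene end C8. As drawn, C8-C7 forms and O3-C2 breaks. C6-O3 rises to a double bond and C2-C5 rises to a double bond, while C8-C6 drops to a single bond and C5-C7 drops to a single bond. The reacting atoms C8, C6, O3, C2, C5 and C7 form a ring of six atoms at the transition state, and its shape is a boat.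

As drawn, from left to right, this step is a Claisen-type [3,3]-sigmatropic rearrangement of an allyl vinyl or allyl aryl ether, sulfide or amine.

The forecaster reasoned that a boat path should lie above a chair path. It reasoned that the aryl group would lose its conjugation at C7 and that this would add to the barrier. The barrier estimate should then carry both penalties. The forecaster expected O3-C2 to change before C8-C7, with the oxygen lone pair and the developing carbonyl favouring early cleavage. The aryl group at C7 should favour the same order. The forecaster expected a single concerted stage, with the transition state near the middle of the path.

The setting, unless another is named: electronic energy, B3LYP-D3(BJ)/def2-SVP, the gas phase, with a barrier measured from the minimum at the reactant end of the path. The bond orders are of Wiberg's kind, in the IAO basis. The two bonds to watch are C8-C7 and O3-C2: the point at 2% of the stretch of the path in which the bonds change has an electronic energy at B3LYP-D3(BJ)/def2-SVP in the gas phase of 14.2 kcal/mol above the minimum at the reactant end of the path, with 2.74 Å for C8-C7 (bond order 0.03), 1.49 Å for O3-C2 (0.87).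

Where does the transition state lie? The transition state is reached at 42% of the stretch of the path in which the bonds change. The blind forecast that the transition state would be central holds: the two forming and breaking bonds have made 45% of their change in bond order at the transition state, on average: by that measure (under 40% early, over 60% late) it is central; where it lies on the way, in per cent of the stretch, is another measure.

How high is that saddle point? The calculation gives a 34.4 kcal/mol barrier above the minimum at the reactant end of the path, in electronic energy at ωB97M-V/def2-TZVP//B3LYP-D3(BJ)/def2-SVP in the gas phase. Beside it stands a 27.5 kcal/mol barrier above the minimum at the reactant end of the path, in electronic energy at B3LYP-D3(BJ)/def2-SVP in the gas phase. The blind forecast of 33.0 kcal/mol for the barrier in electronic energy above the minimum at the reactant end of the path at B3LYP-D3(BJ)/def2-SVP in the gas phase turned out 5.5 kcal/mol too high.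

Do C8-C7 and O3-C2 change together or one after the other? The blind forecast that O3-C2 would change before C8-C7 along the path holds: along the path C8-C7 lags behind O3-C2. At the transition state, O3-C2 is further along than C8-C7. Along the stretch, O3-C2 has made half of its change by 34% of the stretch of the path in which the bonds change, and C8-C7 has made half of its change by 60% of that stretch.

On the number of stages, the blind forecast that the path would run in one stage holds: the path has a single stage.

The next point for C8-C7 and O3-C2 lies beyond the transition state: the point at 74% of the stretch of the path in which the bonds change has an electronic energy at B3LYP-D3(BJ)/def2-SVP in the gas phase of 17.9 kcal/mol above the minimum at the reactant end of the path, with 2.06 Å for C8-C7 (bond order 0.65), 2.34 Å for O3-C2 (0.09).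

The point at 74% of that stretch is not the path's end: its energy stands 33.9 kcal/mol above the minimum at the product end of the path. The whole step comes out with a -16.0 kcal/mol reaction energy between the minima at the two ends of the path, in electronic energy at B3LYP-D3(BJ)/def2-SVP in the gas phase.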